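What has to happen to the bonds in `CC[C@@:8]1(CC(=O)OC)[CH2:2][C:4](=O)[O:9]1>>CC[C:8](CC(=O)OC)=[CH2:2].O=[C:4]=[O:9]`?

The step drawn here, read from left to right, is a loss of carbon dioxide from a beta-lactone ([2+2] cycloreversion to an alkene).

Two bonds have to break, C2-C4 and C8-O9. Both belong to the four-membered ring of the reactant `CC[C@@:8]1(CC(=O)OC)[CH2:2][C:4](=O)[O:9]1`, whose members in order are C8, C2, C4 and O9. C4 is the carbonyl carbon of the lactone, double-bonded to an oxygen outside the ring and single-bonded to the ring oxygen O9. C2 is a methylene carbon between C8 and C4. C8 is the stereocentre: besides its ring bonds to C2 and O9, it carries an ethyl group and a methylene arm that ends in a methyl ester. C2-C8 rises to a double bond, which gives the alkene `[CH2:2]=[C:8](CC)CC(=O)OC`, with C2 as its methylene end. This alkene carries no stereocentre as drawn. O9-C4 rises to a double bond, and C4 leaves with O9 and its carbonyl oxygen as carbon dioxide, `O=C=O`.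

The zero of every barrier is the reactant at its lowest located minimum; every structure stays as optimised in the gas phase; a solvent model changes the energy alone; one level serves throughout, B3LYP-D3(BJ)/def2-SVP, and the energies are electronic. From the gas phase to a conductor-like polarizable continuum model of acetonitrile this step's barrier goes from 35.1 kcal/mol to 30.7 kcal/mol: the change of medium shifts the barrier by -4.4 kcal/mol. Across the 172 steps counted in this class, the barrier shifts by a median of -4.1 kcal/mol, in eight of ten steps by -6.8 kcal/mol to -0.6 kcal/mol; this step is one of the counted; it lies within that span. When a further step of the class is taken up, take 4.1 kcal/mol off the value in the gas phase, and the result estimates that step's barrier in the conductor-like model of acetonitrile; the margin on that is 3.5 kcal/mol, the span's greatest distance from the median; such a margin leaves the continuum model's own error aside; more than half of the median shift is margin here (3.5 kcal/mol of 4.1 kcal/mol): the direction carries to a further step, the size much less so. This step's barrier by the rule is 35.1 kcal/mol less 4.1 kcal/mol, which is 31.0 kcal/mol; the calculation in the conductor-like model of acetonitrile gives 30.7 kcal/mol, so that 0.3 kcal/mol lies between the two, inside the margin; the barrier in the gas phase, left as it is, lies 4.4 kcal/mol from the value computed in the conductor-like model of acetonitrile.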